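The cyclopropyl member: `C1CC1[NH2+:6][BH3-:7].C1CC1[CH:3]=[O:2]>>C1CC1[NH:6][BH2:7].C1CC1[CH2:3][OH:2]`. The methoxymethyl member: `C1CC1[NH2+:6][BH3-:7].COC[CH:3]=[O:2]>>C1CC1[NH:6][BH2:7].COC[CH2:3][OH:2]`. The pair shown is made of two reactions of a single class: from left to right as drawn, a transfer of two hydrogens from an amine borane to a carbonyl group each time.

One group changes between the two structures: the substituent on C3, a cyclopropyl ring in the cyclopropyl member and a methoxymethyl group in the methoxymethyl member. Each left-hand side holds two molecules. One is the amine borane, with a positive formal charge on N6, a negative one on B7, H6 on N6 and H7 on B7. The other is an aldehyde, its C3 doubly bonded to O2. Each right-hand side also holds two molecules, neutral as drawn. In one, N6 and B7 lack H6 and H7 and carry no formal charge. The other is a primary alcohol, with the former H6 on O2 and the former H7 on C3. For both members, H6-O2 and H7-C3 are the new bonds, H6-N6 and B7-H7 are gone, and C3-O2 drops to a single bond. The changed group sits directly on C3, an atom whose bonds change, on both sides. In the cyclopropyl member, a ring carbon is bonded to C3. In the methoxymethyl member, a methylene carbon is bonded to C3; that carbon bears the ether oxygen, which bears a methyl group.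

What is compared throughout is the electronic reaction energy in the gas phase; a reaction energy is, for both members, the difference between the separate, relaxed molecules of the two sides, left-hand side subtracted from right-hand side; lower means further towards the negative; at 1.0 kcal/mol or less apart, two reaction energies are too close to call; the structures of reactants and products were optimised once, at B3LYP-D3(BJ)/def2-SVP, and both levels use them. The cyclopropyl member has a reaction energy of -19.0 kcal/mol at B3LYP/def2-SVP, the methoxymethyl member one of -26.8 kcal/mol; the two differ by 7.8 kcal/mol, with the methoxymethyl member the lower. At B3LYP-D3(BJ)/def2-SVP the reaction energy of the cyclopropyl member is -18.0 kcal/mol and that of the methoxymethyl member -25.5 kcal/mol: the methoxymethyl member is lower in reaction energy by 7.5 kcal/mol. Run the methoxymethyl member's reaction forwards and the cyclopropyl member's backwards, on paper: the energy of that exchange is the methoxymethyl member's reaction energy less the cyclopropyl member's. The shifts from B3LYP/def2-SVP to B3LYP-D3(BJ)/def2-SVP are +1.0 kcal/mol (the cyclopropyl member) and +1.3 kcal/mol (the methoxymethyl member); the difference was -7.8 kcal/mol and becomes -7.5 kcal/mol: a change of 0.3 kcal/mol. In this class, where 271 pairs of 249 reactions are counted, a reaction energy shifts by 0.5 kcal/mol in the median, a difference by 0.3 kcal/mol (sizes only); eight in ten differences change by 0.6 kcal/mol at most; 202 pairs can be ranked at B3LYP/def2-SVP, and at B3LYP-D3(BJ)/def2-SVP the ranking is unchanged in 187, reversed in none and lost, as too close, in 15; that count includes this pair. Looking ahead to the next pair of this class, take the difference as it stands at B3LYP/def2-SVP and use that value at B3LYP-D3(BJ)/def2-SVP: eight pairs out of ten stay within 0.6 kcal/mol; of the 202 ranked pairs the ranking survives in 187; one reaction energy alone shifts by 0.5 kcal/mol in the median, more than the 0.3 kcal/mol of a difference but short of double; the 0.6 kcal/mol reflects how the differences scatter, not how accurate either level is. For this pair the rule is off by 0.3 kcal/mol, a miss within the 0.6 kcal/mol that covers eight pairs in ten; and the methoxymethyl member keeps the lower reaction energy from B3LYP/def2-SVP to B3LYP-D3(BJ)/def2-SVP.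

How often such an estimate holds was counted on some computed cases of the class; for further cases it may hold less often.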